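Student: Which bonds change in this step, and how far does its barrier depend on the kind of calculation?

Tutor: Take the groups as drawn in `C[C@:8](O)([O:6]O)[CH:2]=[O:3]>>C[C@@:8]1(O)[O:3][C@H:2]1[O:6]O`. C8 carries a methyl group, a hydroxyl group and a hydroperoxy group attached through O6, and its fourth neighbour is C2, the carbon of an aldehyde group, which bears one hydrogen and a double bond to O3.

In this step two carbon-oxygen bonds form, a carbon-oxygen bond breaks and a carbon-oxygen double bond becomes a single bond; the steps of its class, steps that start from one molecule, taken from two public data sets and computed anew, all share this pattern of bonds between the same elements. The class takes in which changing bonds share an atom and leaves out all else in a structure; in size the members go up to 10 non-hydrogen atoms.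

The reactant is a single open-chain hydroperoxide of three carbons, with its one stereocentre at C8. C8-O6 breaks and C2-O6 forms: the hydroperoxy group passes from C8 to the aldehyde carbon. C8-O3 forms, and C2-O3 drops to a single bond. The product is an epoxide, and its new three-membered ring consists of C8, O3 and C2. C8 now bears the methyl group, the hydroxyl group and the ring oxygen; C2 bears its hydrogen, the ring oxygen and the hydroperoxy group. The product has stereocentres at both C8 and C2.

On geometries from B3LYP-D3(BJ)/def2-SVP throughout: electronic energies in the gas phase, with barriers from the minimum at the reactant end of the path. At B3LYP/def2-SVP this step's barrier is 50.8 kcal/mol, at B3LYP-D3(BJ)/def2-SVP 51.4 kcal/mol: a move by +0.6 kcal/mol. The class's own record, 72 steps computed alike: a median move of -0.2 kcal/mol, eight of ten from -0.8 kcal/mol to +0.4 kcal/mol: this step lies over the upper end of that span. The class's median move is small, -0.2 kcal/mol, so it is the allowance that counts; what carries over to a next step computed alike is the barrier at B3LYP/def2-SVP plus the class's median, with an allowance of 0.6 kcal/mol, as an estimate of the barrier at B3LYP-D3(BJ)/def2-SVP: it held in eight of ten or more of these steps. This step's own barriers, 50.8 kcal/mol at B3LYP/def2-SVP and 51.4 kcal/mol at B3LYP-D3(BJ)/def2-SVP, differ by 0.6 kcal/mol; adding the median gives 50.6 kcal/mol and leaves 0.8 kcal/mol: outside the allowance; on this step the median added makes the miss larger, not smaller. This step is itself among the 72 steps counted.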